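What can be read from the drawing before any number is asked for? The reactant is `CC(C)OC(N)C=O`, with labels `C[CH:9](C)OC(N)[CH:2]=[O:3]`. C9 carries two methyl groups, the hydrogen H9 and an ether oxygen. That oxygen leads to a carbon bearing an amino group, and this carbon is joined to the aldehyde carbon C2, whose partner is O3. The product is `C[C:9]1(C)OC(N)[CH:2]1[OH:3]`. To get there, C9-C2 forms and closes a ring that holds one oxygen and three carbons. O3-H9 forms as well, C9-H9 breaks, and C2-O3 drops to a single bond. The reacting atoms C9, H9, O3 and C2 form a ring of four atoms at the transition state.

What would one guess from this alone? The forecaster reasoned that the short chain between the two ends would force a cramped, bent four-centre arrangement. It reasoned that such a hydrogen shift with ring closure should therefore cost a great deal of energy. The two methyl groups on C9 were expected to give only limited relief. The forecaster thought that the small ring of the product would leave the reaction close to thermoneutral, so it expected a late transition state. It reasoned that C9-H9 would have to stretch before O3 could take up the hydrogen, so that C9-H9 should change before O3-H9. It expected a single stage through one transition state.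

Before any number can be weighed, its conventions have to be known. For the energies, the level is B3LYP-D3(BJ)/def2-SVP in the gas phase and the energies are given in electronic energy, unless something else is named; a barrier is counted from the minimum at the reactant end of the path. For the bonds, charges are IAO charges and bond orders are Wiberg bond orders in the IAO basis.

Now the path itself. The thing to check in the middle of the stretch is where H9 stands between C9 and O3, and how close C9 has come to C2: at 50% of the stretch of the path in which the bonds change the electronic energy at B3LYP-D3(BJ)/def2-SVP in the gas phase is 57.7 kcal/mol above the minimum at the reactant end of the path, with C9-C2 at 2.01 Å (bond order 0.14), O3-H9 at 1.74 Å (0.00), C9-H9 at 1.12 Å (0.60).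

Where does the top lie? In the calculation the transition state lies at 72% of the stretch of the path in which the bonds change. How is that place to be judged? On the position, the blind forecast that the transition state would be late does not hold: judged by how far the bond changes have come, the transition state is central.

How high is the top? The computed path has a barrier in electronic energy above the minimum at the reactant end of the path at B3LYP-D3(BJ)/def2-SVP in the gas phase that comes to 83.5 kcal/mol. A sceptic asks whether a second functional with another basis moves this number, and on the same geometry it yields a barrier in electronic energy above the minimum at the reactant end of the path at ωB97M-V/def2-TZVP//B3LYP-D3(BJ)/def2-SVP in the gas phase that comes to 82.8 kcal/mol. The blind forecast of 62.0 kcal/mol for the barrier in electronic energy above the minimum at the reactant end of the path at B3LYP-D3(BJ)/def2-SVP in the gas phase lies 21.5 kcal/mol under the calculated value.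

Which bond is how far at the top? Here at the transition state, O3-H9 is less advanced than C9-H9. Does that fix a sequence along the whole path? As to the sequence of the two bonds to H9, the blind forecast that C9-H9 would change before O3-H9 along the path has the bond orders leaning in its favour: they put C9-H9 ahead, though it does not lead by enough on every measure for a firm call.

What remains to be looked at is the product end of the stretch, where the question is whether H9 has arrived on O3 and what C9-C2 still has to do: at 97% of the stretch of the path in which the bonds change the electronic energy at B3LYP-D3(BJ)/def2-SVP in the gas phase is 43.1 kcal/mol above the minimum at the reactant end of the path, with C9-C2 at 1.88 Å (bond order 0.85), O3-H9 at 0.98 Å (0.79), C9-H9 at 2.10 Å (0.00).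

Is there any pause between these points, a second act? Concerning the course of the path, the blind forecast that the path would run in one stage holds: the path runs in one stage.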